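`O=[c:1]1[o:4][c:7](-c2ccc(C3CCC3)cc2)[n:2][s:8]1`

C7-O4, S8-C1, C7-N2 and C1-O4 are the four bonds that change in the step `O=[c:1]1[o:4][c:7](-c2ccc(C3CCC3)cc2)[n:2][s:8]1>>O=[C:1]=[O:4].c1cc([C:7]#[N+:2][S-:8])ccc1C1CCC1`. As drawn, from left to right, this step is a loss of carbon dioxide from a 1,3,4-oxathiazol-2-one to a nitrile sulfide. The reactant holds a five-membered ring with the atoms C1, O4, C7, N2 and S8 in that sequence, closed by the bond from S8 back to C1. C1 is the carbonyl carbon of this ring: it bears an exocyclic oxygen through a double bond and is bonded to O4 and S8, two ring heteroatoms. C7 is bonded to O4, to N2 and to a benzene ring. That benzene ring carries a cyclobutyl group in the para position to C7. Both of these carbon rings lie outside the set of changing bonds, and the nitrogen-sulfur bond stands in the reactant and in the product alike. Two bonds break, C7-O4 and S8-C1, and the drawn step forms no new bond between separate atoms, so the ring opens at two places and gives two molecules. One is `O=[C:1]=[O:4]`: C1-O4 rises to a double bond, and C1 now bears two doubly bonded oxygens. The other is `[S-:8][N+:2]#[C:7]c1ccc(C2CCC2)cc1`, an open chain of C7, N2 and S8 attached to the same benzene ring. In it, C7-N2 rises to a triple bond, N2 bears a formal positive charge, and S8 is a terminal atom with a formal negative charge.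
Gas phase, electronic energies, barriers from the reactant at its lowest located minimum; the geometries come from B3LYP-D3(BJ)/def2-SVP. This step's barrier reads 33.7 kcal/mol at B3LYP/def2-SVP and 33.5 kcal/mol at B3LYP-D3(BJ)/def2-SVP, a move by -0.2 kcal/mol. Over 97 steps of the class, computed alike, that change has a median of -0.2 kcal/mol; its middle eight tenths run from -0.4 kcal/mol to -0.1 kcal/mol: this step lies inside that span. A small median move, -0.2 kcal/mol: on a next step of this class computed alike allow for 0.2 kcal/mol around the barrier at B3LYP/def2-SVP with the median added: so near the sum came to the barrier at B3LYP-D3(BJ)/def2-SVP in eight of ten or more of these steps. For this step the sum is 33.5 kcal/mol and the barrier at B3LYP-D3(BJ)/def2-SVP 33.5 kcal/mol: 0.0 kcal/mol apart, within the allowance. On the same geometries the more reliable ωB97M-V/def2-TZVP gives this step a barrier of 41.0 kcal/mol.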